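Which bond has to be made and which has to be broken in `CC(C)(C)/[CH:1]=[CH:9]/[O:8][CH2:2]/[CH:6]=[CH:3]\C>>CC(C)(C)[C@H:1]([C@@H:3](C)[CH:6]=[CH2:2])[CH:9]=[O:8]`? C1-C3 forms and O8-C2 breaks. The new bond joins two carbon atoms that stand apart in the reactant, and the lost one links O8 to the methylene carbon C2. No hydrogen moves, so reactant and product are isomers.

What connects the two ends of the new bond? From C1 the path through the reactant runs over C9, O8, C2 and C6 to C3. That is a chain of six atoms with a double bond at each end, C1-C9 and C6-C3, and with O8 and the methylene carbon C2 between them. The reactant is an allyl vinyl ether, and the step is a Claisen rearrangement.

What stands on this chain? C1 carries a tert-butyl group and one hydrogen, and C3 carries a methyl group and one hydrogen. As drawn, the tert-butyl group and O8 lie trans across the C1-C9 double bond, while C2 and the methyl group lie cis across the C6-C3 double bond.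

What becomes of the other bonds of the chain? C1-C9 drops to a single bond, and C6-C3 drops to a single bond. C9-O8 rises to a double bond, and C2-C6 rises to a double bond. Each double bond of the reactant thus moves one place along the chain.

What shape do the reacting atoms take on the way? In the calculation they form a ring of six atoms at the saddle point, and its shape is a boat.

What comes out? The product is an open chain with an aldehyde group, C9 with O8, on C1, and a terminal vinyl group, C6 with the methylene end C2, on C3. C1 keeps its tert-butyl group, C3 keeps its methyl group, and both are stereocentres as drawn.

How high is the barrier between this ether and this aldehyde?

Energies are electronic, at B3LYP-D3(BJ)/def2-SVP; the barrier is counted from the minimum at the reactant end of the path; each number in a solvent rests on single points at the gas-phase geometries and is set against the gas phase; 0.5 kcal/mol or less counts as about the same.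

The calculation finds a barrier of 30.6 kcal/mol in the gas phase.

For acetonitrile, the conductor-like model lowers the barrier by 2.0 kcal/mol; SMD lowers it by 0.8 kcal/mol.

For toluene, the conductor-like model lowers the barrier by 1.0 kcal/mol; SMD leaves it unchanged to the tenth of a kcal/mol: the second counts as about the same as in the gas phase.

Of the two solvents in the conductor-like model, acetonitrile gives the lower barrier, by 1.0 kcal/mol.

Charges are IAO charges.

The labelled atoms are C1, C9, O8, C2, C6 and C3 of the drawn chain; at them C1-C3 forms, O8-C2 breaks, C9-O8 rises to a double bond, C2-C6 rises to a double bond, C1-C9 drops to a single bond and C6-C3 drops to a single bond.

Signs aside, the labelled atoms bear 0.21 e more charge at the transition state than at the reactant end of the path.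

In every 100 steps computed alike whose labelled atoms bear over 0.10 e more charge, signs aside, at the transition state, acetonitrile in the conductor-like model lowers the barrier in 64, raises it in 16 and leaves it about the same in 20: this step belongs to the 64 with the lower barrier; in SMD acetonitrile lowers this step's barrier.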